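`O=c1o[cH:5][cH:8][cH:3][c:2]1C(F)(F)F.C1CC1[C:1]#[CH:7]>>O=C1O[C@H:5]2[CH:8]=[CH:3][C@:2]1(C(F)(F)F)[CH:7]=[C:1]2C1CC1`

`O=c1o[cH:5][cH:8][cH:3][c:2]1C(F)(F)F.FC(F)(F)[C:1]#[CH:7]>>O=C1O[C@H:5]2[CH:8]=[CH:3][C@:2]1(C(F)(F)F)[CH:7]=[C:1]2C(F)(F)F`

Each of the two reactions drawn here, read from left to right, is a Diels-Alder reaction of a 2-pyrone with an alkyne.

The pyrone is the same in the cyclopropyl member and the trifluoromethyl member: a six-membered ring of five carbon atoms and one oxygen atom, with a carbonyl carbon beside that oxygen and a trifluoromethyl group on the ring carbon next to the carbonyl carbon. By the labels, the ring runs from the oxygen through C5, C8 and C3 to C2, and C2 carries that trifluoromethyl group; C5 and C2 are the ends of the diene. The partner in each reaction is a terminal alkyne, with its triple bond between C1 and C7; C7 bears a hydrogen atom. In both reactions C2-C7 forms, C5-C1 forms, and no bond breaks. C3-C8 rises to a double bond, C2-C3 and C8-C5 drop to single bonds, and C7-C1 drops to a double bond. The one group that is changed sits on C1, an atom that gains a bond: a cyclopropyl ring in the cyclopropyl member, a trifluoromethyl group in the trifluoromethyl member. Each product is a bridged bicyclic lactone with C5 and C2 as its bridgeheads. Three bridges link them: the double-bonded pair C8 and C3, the double-bonded pair C7 and C1, and the ring oxygen with the carbonyl carbon.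

Both levels are asked on one set of geometries, optimised at B3LYP-D3(BJ)/def2-SVP; for either member a barrier is the height above the separated molecules; two barriers that lie 1.0 kcal/mol or less apart count as too close to call; all barriers here are electronic energies in the gas phase.

At B3LYP-D3(BJ)/def2-SVP one finds a barrier of 18.2 kcal/mol for the cyclopropyl member and of 14.3 kcal/mol for the trifluoromethyl member; the gap is 3.9 kcal/mol, and the lower barrier is the trifluoromethyl member's.

The cyclopropyl member comes to a barrier of 22.3 kcal/mol at B3LYP-D3(BJ)/def2-TZVP, the trifluoromethyl member to one of 19.0 kcal/mol; between the two lies a gap of 3.3 kcal/mol, the trifluoromethyl member being the lower.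

The barriers move by +4.1 kcal/mol for the cyclopropyl member and by +4.7 kcal/mol for the trifluoromethyl member between B3LYP-D3(BJ)/def2-SVP and B3LYP-D3(BJ)/def2-TZVP; the gap, the trifluoromethyl member's barrier less the cyclopropyl member's, goes from -3.9 kcal/mol to -3.3 kcal/mol: a move of 0.6 kcal/mol.

For the 533 pairs counted in this class, which 315 reactions make up, by size, the median move is 3.7 kcal/mol for a barrier and 0.5 kcal/mol for a gap, and eight gaps of ten move by 1.0 kcal/mol or less; of the 344 pairs whose gap is called at B3LYP-D3(BJ)/def2-SVP, the order is kept at B3LYP-D3(BJ)/def2-TZVP by 296, turned round by none and too close to call for 48; this pair is among those counted.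

With a further pair of the class in view, the gap at B3LYP-D3(BJ)/def2-SVP carries over to B3LYP-D3(BJ)/def2-TZVP as it is, within 1.0 kcal/mol in eight cases of ten; a single barrier is another matter: its median move, 3.7 kcal/mol, is at least twice the gap's, 0.5 kcal/mol; how true either level is lies outside these numbers.

This pair's own move of the gap, 0.6 kcal/mol, lies within the 1.0 kcal/mol of eight in ten; and the order stands: the lower barrier is the trifluoromethyl member's at B3LYP-D3(BJ)/def2-SVP and at B3LYP-D3(BJ)/def2-TZVP.

How often such an estimate holds was counted on some computed cases of the class; for further cases it may hold less often.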